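`C[C@@H:1]1[CH:2]=[C:3](C(=O)C(F)(F)F)[CH2:4][N:8]=[N:5]1>>C/[CH:1]=[CH:2]\[C:3](C(=O)C(F)(F)F)=[CH2:4].[N:8]#[N:5]`

`CC(C)(C)O[C:3]1=[CH:2][C@H:1](C)[N:5]=[N:8][CH2:4]1>>CC(C)(C)O[C:3](/[CH:2]=[CH:1]\C)=[CH2:4].[N:8]#[N:5]`

The two reactions shown share their class: either one, taken from left to right as drawn, is a retro-Diels-Alder loss of dinitrogen from a 3,6-dihydropyridazine to a diene.

In both the trifluoroacetyl member and the tert-butoxy member, the left-hand side is one molecule, a six-membered ring with two adjacent nitrogens and a methyl group, and the right-hand side is two molecules, an open-chain diene and dinitrogen. The bonds that change are the same in the two members. C1-N5 breaks and C4-N8 breaks, so the ring is open and N5 and N8 stand apart from the carbon chain. On the right-hand side, C1-C2 rises to a double bond and C3-C4 rises to a double bond, while C2-C3 drops to a single bond. N8-N5, drawn double in the ring, is a triple bond in dinitrogen. One group is changed from member to member, and on each side it stands on C3. The trifluoroacetyl member has a trifluoroacetyl group there, joined through its carbonyl carbon; the tert-butoxy member has a tert-butoxy group, joined through its oxygen. C3 is thus an atom whose bonds to C2 and C4 change. It is next to C4, which parts from N8, and two bonds away from C1, which parts from N5.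

What is compared throughout is the electronic reaction energy in the gas phase; which member has the lower, that is the more negative, reaction energy is said only for differences above 1.0 kcal/mol; at neither level is a structure relaxed again: reactants and products stand as optimised at B3LYP-D3(BJ)/def2-SVP; either member's reaction energy is a difference between the separate, relaxed molecules of the two sides: right-hand side less left-hand side.

The reaction energies at B3LYP-D3(BJ)/def2-SVP are -26.9 kcal/mol (the trifluoroacetyl member) and -30.7 kcal/mol (the tert-butoxy member); the tert-butoxy member's reaction energy is the lower of the two, by 3.8 kcal/mol.

At ωB97M-V/def2-TZVP the reaction energy of the trifluoroacetyl member is -33.1 kcal/mol and that of the tert-butoxy member -34.7 kcal/mol; the tert-butoxy member's reaction energy is the lower of the two, by 1.6 kcal/mol.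

Run the tert-butoxy member's reaction forwards and the trifluoroacetyl member's backwards, on paper: the energy of that exchange is the tert-butoxy member's reaction energy less the trifluoroacetyl member's.

As the level changes, the trifluoroacetyl member's reaction energy shifts by -6.2 kcal/mol, the tert-butoxy member's by -4.0 kcal/mol; the difference between the two changes by 2.2 kcal/mol, from -3.8 kcal/mol to -1.6 kcal/mol.

In this class, where 315 pairs of 253 reactions are counted, one reaction energy shifts by 4.5 kcal/mol and a pair's difference by 0.5 kcal/mol (median sizes); in eight pairs out of ten the difference changes by 1.2 kcal/mol at most; a lower member can be named at B3LYP-D3(BJ)/def2-SVP in 240 pairs: at ωB97M-V/def2-TZVP the same member is lower in 201, the other in none, and the call is too close in 39; this pair is part of that count.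

In the case of one more pair from this class, carry the difference at B3LYP-D3(BJ)/def2-SVP over unchanged; eight times out of ten the difference at ωB97M-V/def2-TZVP lies within 1.2 kcal/mol of that; the lower member stays the lower in 201 of 240 pairs that can be ranked; for a single reaction energy the median shift is 4.5 kcal/mol, two times the difference's 0.5 kcal/mol or more; the counts compare one setting with the other and give no verdict on either level.

For this pair the rule is off by 2.2 kcal/mol, a miss outside the 1.2 kcal/mol that covers eight pairs in ten; at B3LYP-D3(BJ)/def2-SVP as at ωB97M-V/def2-TZVP, the lower reaction energy belongs to the tert-butoxy member.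

How often such an estimate holds was counted on some computed cases of the class; for further cases it may hold less often.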